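In the methyl member, `[H]/[N:2]=[C:3]([O:4]C)/[C:7](C)=[C:6](/C)N`, and the hydrogen member, `[H]/[N:2]=[C:3](/[CH:7]=[C:6](/C)N)[O:4]C`, C3 bears the imine nitrogen N2 and a methoxy group through O4, while C6 bears a methyl group and an amino group. C7 stands between C3 and C6, joined to each of them, with a double bond drawn to C6. The two reactants differ in one group: the methyl member has a methyl group on C7, where the hydrogen member has a hydrogen. The step of the methyl member is `[H]/[N:2]=[C:3]([O:4]C)/[C:7](C)=[C:6](/C)N>>C[O:4][C:6](C)(N)[C:7](C)=[C:3]=[NH:2]`, and that of the hydrogen member ends in `C[O:4][C:6](C)(N)[CH:7]=[C:3]=[NH:2]`. C6-O4 forms and C3-O4 breaks, while C6-C7 drops to a single bond and C3-C7 rises to a double bond. At the transition state a ring of four atoms holds O4, C3, C7 and C6, and C3-N2 lies outside it. The varied group sits on the ring carbon that neither gains nor loses a bond to O4, next to both carbons that do.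

From the structures alone, the forecaster reasoned that a methyl group on C7 would press on the groups at C3 and C6 in the planar reactant. It expected that this would raise the energy of the methyl reactant, and that twisting on the way to the transition state would release part of it. It thought the methyl group would be a mild donor into the three-carbon fragment, which should help a polarized transition state. The contact between that methyl group and the migrating methoxy group was expected to be present already in the reactant, so it should not dominate. A methyl group on C7 of the cumulated product should also steady that end of the path. The forecaster concluded that the methyl member would have the lower barrier, and it guessed the size of the gap.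

The level is ωB97M-V/def2-TZVP//B3LYP-D3(BJ)/def2-SVP in the gas phase and the energies are given in electronic energy, unless something else is named; a barrier is counted from the minimum at the reactant end of the path. On the order of the two members, the blind forecast that the methyl member would have the lower barrier holds: the barrier in electronic energy above the minimum at the reactant end of the path at ωB97M-V/def2-TZVP//B3LYP-D3(BJ)/def2-SVP in the gas phase for the methyl member, 55.9 kcal/mol, is lower than that for the hydrogen member, 58.9 kcal/mol. The blind forecast of 2.0 kcal/mol for the gap by which the methyl member would lie below the other, both barriers taken in electronic energy above the minimum at the reactant end of the path at ωB97M-V/def2-TZVP//B3LYP-D3(BJ)/def2-SVP in the gas phase, came out 1.0 kcal/mol too small, which counts as a hit. In the calculation, the barrier in electronic energy above the minimum at the reactant end of the path at ωB97M-V/def2-TZVP//B3LYP-D3(BJ)/def2-SVP in the gas phase of the methyl member lies 3.0 kcal/mol below that of the hydrogen member.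

The transition states come next. By bond order is meant the Wiberg bond order in the IAO basis, by charge the IAO charge, at B3LYP-D3(BJ)/def2-SVP. How far have C6-O4 and C3-O4 each come in the two members? At the transition state of the methyl member, C3-O4 and C6-O4 are about equally far along, and C3-O4 and C6-O4 are about equally far along at the transition state of the hydrogen member. The two members are about the same in the share of its change in bond order that C6-O4 has made, the share of its change in bond order that C3-O4 has made, the charge on C6, the charge on C3 and the charge on O4, all at the transition state. The transition state is central in both members.

In both products C6 is a saturated carbon bearing the methoxy, methyl and amino groups, and C3 is doubly bonded to C7 and to N2. For the end of the step, the reaction energy in electronic energy between the minima at the two ends of the path at ωB97M-V/def2-TZVP//B3LYP-D3(BJ)/def2-SVP in the gas phase for the methyl member, 20.2 kcal/mol, is lower than that for the hydrogen member, 23.3 kcal/mol. Two other barriers complete the comparison: the methyl member has a barrier of 55.1 kcal/mol in electronic energy above the minimum at the reactant end of the path at B3LYP-D3(BJ)/def2-SVP in the gas phase for the methyl member, and the hydrogen member has a barrier of 58.4 kcal/mol in electronic energy above the minimum at the reactant end of the path at B3LYP-D3(BJ)/def2-SVP in the gas phase for the hydrogen member.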